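What the forecaster could see was the pair of drawn reactants, `C[CH:7]=[O:2]` and `CC(N)[C:4]1=N[CH2:1]1`, the drawn product `CC(N)[C:4]1=N[CH2:1][CH:7](C)[O:2]1`, and the list of the bonds that change. What it could not see was any number from the calculation: no energy, no length, no bond order.

The drawings themselves say this. In the second reactant C1 and C4 sit with a nitrogen atom in a ring of three atoms. C4 is doubly bonded to that nitrogen and carries the side chain with the amino group. C1 is a methylene carbon. In the aldehyde C7 bears a methyl group and is doubly bonded to O2. In the product a ring of five atoms holds C4, the nitrogen, C1, C7 and O2. Two new bonds are needed for it, C7-C1 forms and C4-O2 forms, while C1-C4 breaks. C7-O2 drops to a single bond. The reacting atoms C1, C4, O2 and C7 make up a ring of four atoms at the transition state.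

The forecaster reasoned that the hard part would be the cleavage of the carbon-carbon bond inside the small ring. It reasoned that this bond would have to be stretched a long distance before the nitrogen lone pair and the charge developing at C1 could be delocalised. The forecaster thought that the side chain on C4 would do little to stabilise the opened fragment, and that C1 with only hydrogens could not stabilise the electron density it would receive. The forecaster judged that the aldehyde would be an unremarkable partner, and that its methyl group would slightly reduce the electrophilicity of C7. From these points a high barrier was expected. On the geometry, the forecaster argued that bond breaking should come first, so that C1-C4 would be greatly stretched at the saddle point. The forecaster expected C7-C1 to be long there, since the new bonds should form late. With one bond much stretched and the new ones partly made, the forecaster concluded that the transition state would be central.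

Now the calculation, geometry first. The saddle point shows C7-C1 at 1.77 Å and C4-O2 at 2.18 Å and C1-C4 at 1.72 Å at the transition state. On terms: by bond order is meant the Wiberg bond order in the IAO basis, by charge the IAO charge, at B3LYP-D3(BJ)/def2-SVP on the data set's geometries. The calculation gives a bond order of 0.64 for C7-C1 at the transition state, a bond order of 0.20 for C4-O2 and a bond order of 0.51 for C1-C4. For the carbonyl bond it gives a bond order of 1.26 for C7-O2. On how much of its change each bond has made: C7-C1 stands at 65% of its change in bond order, and C1-C4 stands at 48% of its change in bond order. By this measure the forming C7-C1 is ahead of the breaking C1-C4, so the guess that bond breaking would come first did not hold. For the carbon-oxygen contact, C4-O2 stands at 19% of its change in bond order. Over the set, the three forming and breaking bonds have made 44% of their change in bond order on average. The charges the calculation gives are C1 with a charge of -0.21 e, C4 with a charge of 0.28 e and O2 with a charge of -0.65 e.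

The energies need a convention: barriers are counted from the separate reactants, each as the data set optimised it on its own; unless something else is named they are given in electronic energy, in the gas phase, at B3LYP-D3/TZVP. Bond orders and charges are ours, at B3LYP-D3(BJ)/def2-SVP on the geometries of the RGD1 data set; the energies are that set's own, at B3LYP-D3/TZVP; the set assigned the saddle point to this reaction with a trained classifier, and it reports no path followed from it at a DFT level. The calculation gives a barrier in electronic energy at B3LYP-D3/TZVP in the gas phase (above the separate reactants, each as the data set optimised it on its own) that comes to 48.2 kcal/mol. Between the two sides it gives a reaction energy of -52.1 kcal/mol in electronic energy at B3LYP-D3/TZVP in the gas phase (between the molecules of the two sides, each as the data set optimised it on its own). For the back reaction it gives a reverse barrier of 100.3 kcal/mol in electronic energy at B3LYP-D3/TZVP in the gas phase (above the product as the data set optimised it on its own).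

The verdicts come item by item. On the barrier: the blind forecast of 38.0 kcal/mol for the barrier in electronic energy at B3LYP-D3/TZVP in the gas phase (above the separate reactants, each as the data set optimised it on its own) came out 10.2 kcal/mol too low. On the new carbon-carbon bond: the blind forecast of 2.25 Å for C7-C1 at the transition state came out 0.48 Å too long. On the ring bond: the forecast of 2.05 Å for C1-C4 came out 0.33 Å too long. On the position of the saddle point: the blind forecast that the transition state would be central holds: the saddle point is central.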